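The two reactants, `C/[C:8](O)=[C:1](/C)N[CH:5]=[O:6]` and `C/[C:8](N)=[C:1](/C)N[CH:5]=[O:6]`, share one skeleton. A carbon-carbon double bond joins C8 and C1, each of which bears a methyl group. C1 also carries the nitrogen of a formamide, whose formyl carbon is C5 and whose oxygen is O6. In the labelled reaction `C/[C:8](O)=[C:1](/C)N[CH:5]=[O:6]>>C[C:8]1(O)[O:6][CH:5]2N[C:1]21C` the bond C1-C5 forms and the bond C8-O6 forms. The reacting atoms make a ring of four atoms. The one change sits directly on C8, an atom that receives a new bond: a hydroxy group in one member, an amino group in the other.

The forecaster reasoned that C1 would attack the formyl carbon with a push from the lone pair of the group on C8. It reasoned that positive character should then build on C8, and that the oxygen would close onto that centre. The forecaster judged nitrogen the stronger lone-pair donor, and it thought that nitrogen would also hold a cationic C8 more readily. The amino member was therefore expected to have the lower barrier, by a clear margin.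

For the energies, barriers are counted from the minimum at the reactant end of the path; unless something else is named they are given in electronic energy, in the gas phase, at ωB97M-V/def2-TZVP//B3LYP-D3(BJ)/def2-SVP. On the size of the effect, the barrier in electronic energy above the minimum at the reactant end of the path at ωB97M-V/def2-TZVP//B3LYP-D3(BJ)/def2-SVP in the gas phase of the hydroxy member lies 7.9 kcal/mol above that of the amino member. On the order of the two barriers: the blind forecast that the amino member would have the lower barrier holds: the barrier in electronic energy above the minimum at the reactant end of the path at ωB97M-V/def2-TZVP//B3LYP-D3(BJ)/def2-SVP in the gas phase for the amino member, 63.9 kcal/mol, is lower than that for the hydroxy member, 71.8 kcal/mol. On the gap: the blind forecast of 4.0 kcal/mol for the gap by which the amino member would lie below the other, both barriers taken in electronic energy above the minimum at the reactant end of the path at ωB97M-V/def2-TZVP//B3LYP-D3(BJ)/def2-SVP in the gas phase, came out 3.9 kcal/mol too small.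

The transition states come next, and here the bond orders are of Wiberg's kind, in the IAO basis and the charges are IAO charges, at B3LYP-D3(BJ)/def2-SVP. For the two forming bonds, at the transition state of the hydroxy member, C8-O6 is less advanced than C1-C5, and at the transition state of the amino member, C8-O6 is less advanced than C1-C5. On how evenly the four bonds change, the synchronicity at the transition state of the hydroxy member, 0.51, is larger than that at the transition state of the amino member, 0.43. The calculation also finds that the transition state is central in both members. The substituted carbon is the next place to look: the charge on C8 at the transition state of the amino member, 0.32 e, is more negative than that at the transition state of the hydroxy member, 0.43 e. At its partner in the new bond, the charge on O6 at the transition state of the hydroxy member, -0.63 e, is more positive than that at the transition state of the amino member, -0.66 e. At the other alkene carbon, the charge on C1 at the transition state of the amino member, -0.01 e, is more positive than that at the transition state of the hydroxy member, -0.04 e. Beyond these differences, the two members are about the same in the mean share of their change in bond order that the two forming bonds have made and the charge on C5, all at the transition state. As for where the step ends, the reaction energy in electronic energy between the minima at the two ends of the path at ωB97M-V/def2-TZVP//B3LYP-D3(BJ)/def2-SVP in the gas phase for the amino member, 40.6 kcal/mol, is higher than that for the hydroxy member, 38.3 kcal/mol.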